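Which bonds have to be made and which broken in `CC[C:1](C(=O)OC)=[N+:8]=[N-:5].Br[C:2]#[CH:6]>>CC[C@:1]1(C(=O)OC)[N:8]=[N:5][C:2](Br)=[CH:6]1`? C1-C6 forms and N5-C2 forms, and no bond breaks outright. The step drawn here, read from left to right, is a 1,3-dipolar cycloaddition of a diazo compound to an alkyne. What is each molecule? The first, `CC[C:1](=[N+:8]=[N-:5])C(=O)OC`, is a diazo ester: C1 carries an ethyl group and a methyl ester group, and the diazo unit runs from C1 through N8, which bears the positive formal charge, to N5, which bears the negative one. The partner, `[CH:6]#[C:2]Br`, is bromoacetylene, with the bromine on C2 and the hydrogen on C6. What happens to the bonds already there? C1-N8 drops to a single bond, and C6-C2, a triple bond in the alkyne, is a double bond in the product. Where do the formal charges on N8 and N5 end up? They are gone in `CC[C@@:1]1(C(=O)OC)[CH:6]=[C:2](Br)[N:5]=[N:8]1`, a neutral ring of five atoms. At the saddle point, the non-reacting carbonyl group on C1 is s-trans.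

One level serves throughout, B3LYP-D3(BJ)/def2-SVP, and the energies are electronic; the structures are the gas-phase ones throughout, and a solvent model is laid on them in single-point calculations; each barrier stands above the separated molecules. For this step the calculation gives a barrier of 14.1 kcal/mol in a conductor-like polarizable continuum model of acetonitrile and of 12.6 kcal/mol in the SMD (solvation model based on density) continuum model of acetonitrile: a change of -1.5 kcal/mol. With 520 steps of this class counted, the barrier shifts by a median of -0.8 kcal/mol, in eight of ten steps by -1.3 kcal/mol to -0.2 kcal/mol; this step, itself counted, lies below that span. As for a further step of this class, the estimate of the barrier in the SMD model of acetonitrile is the value in the conductor-like model of acetonitrile less 0.8 kcal/mol; the margin on that is 0.6 kcal/mol (so far does the span reach from its median); the margin takes up the spread of the shift: how near a continuum model comes to a real solvent is another matter; with 0.6 kcal/mol of margin on 0.8 kcal/mol, eight cases of ten share the sign of the shift, while its size runs from -1.3 kcal/mol to -0.2 kcal/mol. For the step at hand, 14.1 kcal/mol less 0.8 kcal/mol gives 13.3 kcal/mol; computed in the SMD model of acetonitrile, the barrier is 12.6 kcal/mol, a distance of 0.7 kcal/mol, outside the margin; had nothing been taken off, 1.5 kcal/mol would lie between the two.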